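`O=[C:2]1[CH:4]=[CH:1][C@:9]1(F)Cc1ccccc1`

Two groups share C9 in the reaction drawn as `O=[C:2]1[CH:4]=[CH:1][C@:9]1(F)Cc1ccccc1>>O=[C:2]=[CH:4]/[CH:1]=[C:9](\F)Cc1ccccc1`: a fluorine atom and a benzyl group, whose methylene carbon links C9 to an unsubstituted phenyl ring. The ring neighbours of C9 are C2, the carbonyl carbon, and C1, a vinylic carbon that bears one hydrogen. The step drawn here, read from left to right, is an electrocyclic ring opening of a cyclobutenone to a vinylketene.

The reactant has a four-membered carbon ring made of C2, C4, C1 and C9. C2 carries the ketone oxygen outside the ring and is bonded to C4 and C9. C4 and C1 each bear one hydrogen and are joined by the one carbon-carbon double bond of the ring. C9 has four different neighbours, namely C2, C1, fluorine and the methylene carbon, and it is a stereocentre as drawn.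

One bond breaks: C2-C9, the ring bond between the carbonyl carbon and the carbon that bears fluorine. This opens the ring, leaving an open chain that runs from the oxygen through C2, C4 and C1 to C9. Three bonds within that chain change their order: C2-C4 rises to a double bond, C1-C9 rises to a double bond, and C4-C1 drops to a single bond. In the product, C2 holds double bonds to oxygen and to C4, forming the ketene unit. C9 is now a vinylic carbon that bears fluorine and the benzyl group, and its stereocentre is gone. As drawn, fluorine stands on the same side of the new C1-C9 double bond as C4.

Counted from the reactant at its lowest located minimum: electronic energies, gas phase, geometries from B3LYP-D3(BJ)/def2-SVP throughout. Between B3LYP/def2-SVP and B3LYP-D3(BJ)/def2-SVP this step's barrier moves by -0.2 kcal/mol: from 34.6 kcal/mol to 34.4 kcal/mol. That move has a median of -0.5 kcal/mol in its class (578 steps computed alike) and runs from -1.3 kcal/mol to +0.1 kcal/mol in eight of ten: this step lies inside that span. A small median move, -0.5 kcal/mol: on a next step of this class computed alike allow for 0.8 kcal/mol around the barrier at B3LYP/def2-SVP with the median added: so near the sum came to the barrier at B3LYP-D3(BJ)/def2-SVP in eight of ten or more of these steps. This step's own sum, 34.1 kcal/mol, misses its barrier at B3LYP-D3(BJ)/def2-SVP by 0.3 kcal/mol: within the allowance.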